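`[Pd+:3]<-1<-2([c:2]3cc(/N=C/c4ccc(cc4)C4OCC(=O)NN=4)ccc3)(<-[P:4](C(C)C)(C(C)C)CC[P:5]2(C(C)C)C(C)C)<-[CH2:6]=[CH2:1]1>>[Pd+:3]<-1<-23(<-[c:2]4([cH]2c(ccc4)/N=C/c2ccc(C4OCC(=O)NN=4)cc2)[CH2:6][CH2:1]3)<-[P:4](C(C)C)(C(C)C)CC[P:5]1(C(C)C)C(C)C`

From the far end of the drawing, a ring of carbon, oxygen and nitrogen atoms with a carbonyl group is bonded to a benzene ring, and an imine links that ring to a second benzene ring, which is bonded to Pd3 through C2. The ligands of Pd3 at the start include bis(diisopropylphosphino)ethane. Pd3 also holds the alkene through C1 and C6. What happens here is the shift of an aryl carbon from cationic palladium to a bound alkene. In the drawing C2-C6 forms while Pd3-C6 breaks, Pd3-C2 loosens and C1-C6 drops from a double to a single bond. A neural network potential named OrbMol v2 supplied the energies and geometries. The complex carries a single positive charge in all, with no counterion. At the start C2 stands across Pd3 from P5, at the end C1 from P4; forms with the ligands rearranged were left out.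

The forecaster was given the drawing, the kind of step, the method and a note on the starting form, but no number. The forecaster took the rigid square plane set by the strongly donating diphosphine as the frame, with the aryl group and the alkene already neighbours and no isomerisation needed beforehand. It reckoned that an alkene lying in the coordination plane with C6 aimed at C2 had already paid for rotation, which trimmed the climb a little. It judged the aryl group a ready migrant, its pi system able to overlap with metal and alkene while the sigma bond shifted, and reasoned that P4 opposite the alkene loosened the hold on it. Against this it weighed the firm grip of the electron-rich metal on the aryl group, and it reasoned that the isopropyl groups crowded the plane yet mainly encouraged the change, while the distant imine and heterocycle tail counted only as a mild substituent. The overall energy was judged from trading a weak alkene bond and a metal-aryl bond for a carbon-carbon sigma bond and a metal-alkyl bond at C1, with side-on contact from the ring filling the vacant site, valuable for a gas-phase cation. The saddle point was pictured as early to central, with Pd3-C2 stretching only in part because the ring stayed bonded as it migrated.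

OrbMol v2 aims to copy ωB97M-V/def2-TZVPD; a small network trained at this level on similar steps corrected its electronic energies. At the start the alkene already lies in the plane of the other ligands, and the cost of turning it from an upright form is not counted. Gas-phase electronic energy is meant, counted from the starting minimum. The path crosses a saddle point 9.2 kcal/mol above the start. The path was traced from one initial conformer. For the barrier the guess came to 14.0 kcal/mol, 4.8 kcal/mol too high. The second minimum sits 20.1 kcal/mol below the first, with 29.3 kcal/mol for the reverse step. For end minus start the guess was -17.0 kcal/mol, 3.1 kcal/mol too high.

C2-C6 is 2.68 Å in the first minimum, 2.04 Å in the transition state and 1.51 Å in the second minimum. The guess for C2-C6 at the saddle point, 2.02 Å, lay 0.02 Å too short. In the first minimum Pd3-C2 is 2.07 Å, at the transition state 2.16 Å. For Pd3-C2 at the transition state the guess stood at 2.13 Å, 0.03 Å too short. Pd3-C6 reads 2.31 Å in the transition structure, against 2.33 Å in the first minimum and 2.78 Å in the second minimum. Among the remaining bonds, C1-C6 moves from 1.36 Å in the first minimum to 1.42 Å at the transition state and to 1.53 Å in the second minimum. Pd3-C1 runs from 2.11 Å in the transition state to 2.07 Å in the second minimum. Pd3-P5 reads 2.29 Å in the transition structure, against 2.36 Å in the first minimum and 2.23 Å in the second minimum. Pd3-P4 runs from 2.29 Å through 2.34 Å in the transition state to 2.39 Å. At the end the ring that moved is held side-on by Pd3, through C2 and a neighbouring carbon, drawn as two arrows. The other steps of the cycle were not computed.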